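Let me read the drawing. `O=C[C:7]1=[CH:9][C@H:1](c2ccccc2)[N:5]=[N:8][CH2:6]1` is a six-membered ring, and `FC(F)[C:7]1=[CH:9][C@@H:1](c2ccccc2)[N:5]=[N:8][CH2:6]1` is the same ring with one group changed. C1 carries the phenyl group in both. C7 carries the formyl group in one member and the difluoromethyl group in the other. N5 and N8 share a double bond, and C7 and C9 share another. C1-N5 breaks. C6-N8 breaks. N5 and N8 leave as dinitrogen. C7-C6 and C1-C9 rise to double bonds, N5-N8 rises to a triple bond, and C9-C7 drops to a single bond. So the varied group sits on an atom whose own bonds change order, right next to C6.

What should that group do? The forecaster reasoned that a group on C7 able to conjugate with the developing diene should bring the barrier down. It thought the formyl group would gain overlap with the growing C7-C6 bond at the transition state. The forecaster argued that the difluoromethyl group had no pi system to share and would have a slightly unfavorable effect. It reasoned that the formyl group was already conjugated in the reactant, so the extra stabilisation would be incremental. The forecaster expected the formyl member to have the lower barrier by a gap it named in advance.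

What follows is electronic energy at ωB97M-V/def2-TZVP on geometries from B3LYP-D3(BJ)/def2-SVP in the gas phase wherever nothing else is named, with each barrier counted from the reactant at its lowest located minimum. The blind forecast that the formyl member would have the lower barrier holds: the barrier in electronic energy above the reactant at its lowest located minimum at ωB97M-V/def2-TZVP//B3LYP-D3(BJ)/def2-SVP in the gas phase for the difluoromethyl member, 10.5 kcal/mol, is higher than that for the formyl member, 8.4 kcal/mol. On the size of the gap, the blind forecast of 1.5 kcal/mol for the gap by which the formyl member would lie below the other, both barriers taken in electronic energy above the reactant at its lowest located minimum at ωB97M-V/def2-TZVP//B3LYP-D3(BJ)/def2-SVP in the gas phase, came out 0.6 kcal/mol too small, which counts as a hit. With the formyl group swapped for the difluoromethyl group, the barrier in electronic energy above the reactant at its lowest located minimum at ωB97M-V/def2-TZVP//B3LYP-D3(BJ)/def2-SVP in the gas phase of the difluoromethyl member lies 2.1 kcal/mol above that of the formyl member.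

Now I look inside the two saddle points. The bond orders are of Wiberg's kind, in the IAO basis, at B3LYP-D3(BJ)/def2-SVP. I take C6-N8 now. C6 is the neighbour of C7. In the optimised structures, C6-N8 at the transition state of the difluoromethyl member, 1.66 Å, is longer than that bond at the transition state of the formyl member, 1.62 Å. On the same bond, C6-N8 stands at 18% of its change in bond order at the transition state of the formyl member, while C6-N8 stands at 23% of its change in bond order at the transition state of the difluoromethyl member.

I turn to C1-N5, on the carbon with the phenyl group. C1-N5 at the transition state of the formyl member, 1.91 Å, is shorter than that bond at the transition state of the difluoromethyl member, 1.96 Å. The share of its change in bond order that C1-N5 has made at the transition state of the formyl member, 40%, and that at the transition state of the difluoromethyl member, 44%, are about the same.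

I compare the two bonds inside each member. C1-N5 at the transition state of the formyl member, 1.91 Å, is longer than C6-N8, 1.62 Å. C6-N8 at the transition state of the difluoromethyl member, 1.66 Å, is shorter than C1-N5, 1.96 Å. As for the position on the path, the transition state is early in both members.

Where does the step end? The reaction energy in electronic energy between the separate, relaxed molecules of the two sides at ωB97M-V/def2-TZVP//B3LYP-D3(BJ)/def2-SVP in the gas phase for the formyl member, -39.1 kcal/mol, and that for the difluoromethyl member, -38.2 kcal/mol, are about the same.

Last I look at the barriers from the geometry method itself: the barrier in electronic energy above the reactant at its lowest located minimum at B3LYP-D3(BJ)/def2-SVP in the gas phase for the difluoromethyl member, 6.1 kcal/mol, is higher than that for the formyl member, 4.4 kcal/mol.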